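Student: Starting from `C=COC/C=C/C1CC1`, what changes between the boat path and the chair path to the product?

Tutor: Begin with what the two paths share: the starting molecule, the product and every bond that changes. With labels on the reacting atoms, the reaction reads `C1CC1/[CH:2]=[CH:4]/[CH2:3][O:7][CH:8]=[CH2:9]>>C1CC1[C@@H:2]([CH2:9][CH:8]=[O:7])[CH:4]=[CH2:3]`. Walk along the chain of the reactant. C2 carries the cyclopropane ring and is double-bonded to C4. C3 is joined to C4 and leads through O7 to C8, and C8 is double-bonded to the terminal carbon C9. Now look at the two ends of that chain and at its middle. C9-C2 forms and O7-C3 breaks. In the same step, C8-O7 rises to a double bond, C3-C4 rises to a double bond, C9-C8 drops to a single bond and C4-C2 drops to a single bond. In the product, `[CH2:3]=[CH:4][C@H:2]([CH2:9][CH:8]=[O:7])C1CC1`, C2 carries the cyclopropane ring, the vinyl group and the chain that runs through C9 to the carbonyl group at C8.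

The fork therefore lies in the name of each path and in no bond. C2, C4, C3, O7, C8 and C9 form a ring of six atoms at the transition state, and that ring is a boat on one path and a chair on the other. Two questions are open. How high is the barrier on each path? And what sets the two transition states apart?

One definition comes first: by bond order is meant the Wiberg bond order in the IAO basis, by charge the IAO charge, at B3LYP-D3(BJ)/def2-SVP. Take the boat path. Of the forming bond and the breaking bond, which has come further? At the boat transition state, O7-C3 is further along than C9-C2. The calculation places -0.35 e on C9 at the boat transition state. Now put the same question to the chair path. At the chair transition state, O7-C3 is further along than C9-C2. The optimised structure has -0.33 e on C9 at the chair transition state. Where does each transition state lie along its path? The transition state is central in both paths.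

Now the energies. The level is ωB97M-V/def2-TZVP//B3LYP-D3(BJ)/def2-SVP in the gas phase and the energies are given in electronic energy, unless something else is named; a barrier is counted from the reactant at its lowest located minimum. Both paths lead to one product, and for the whole change, the reaction energy in electronic energy between the separate, relaxed molecules of the two sides at ωB97M-V/def2-TZVP//B3LYP-D3(BJ)/def2-SVP in the gas phase on the chair path, -14.6 kcal/mol, and that on the boat path, -14.6 kcal/mol, are about the same. How high is each barrier? In the calculation, from the chair path to the boat path the barrier in electronic energy above the reactant at its lowest located minimum at ωB97M-V/def2-TZVP//B3LYP-D3(BJ)/def2-SVP in the gas phase goes up by 4.4 kcal/mol, from 33.1 kcal/mol to 37.5 kcal/mol. That gap brings the verdict: the chair path is favoured over the boat path, of the paths computed.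

What sets the two transition states apart? Several measures can be laid side by side here: the two paths are about the same in the mean share of their change in bond order that the two forming and breaking bonds have made, the charge on O7, the charge on C3 and the charge on C2, all at the transition state. Next comes the synchronicity: the synchronicity at the boat transition state, 0.62, is smaller than that at the chair transition state, 0.69. One final look at the gap uses the energies from the geometry optimisation itself: the barrier in electronic energy above the reactant at its lowest located minimum at B3LYP-D3(BJ)/def2-SVP in the gas phase on the boat path, 30.9 kcal/mol, is higher than that on the chair path, 27.7 kcal/mol.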